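I look at the structures: `[c:6]1([cH:5][c:3](OCC2CCCCC2)ccc1F)[C@@H](O)CCN.[CH3:7]>>[C:3]1([C@@H:5]([C:6](C(=CC=1)F)[C@H](CCN)O)[CH3:7])OCC1CCCCC1`. The forecaster thought that the methyl radical on C5 would break the aromatic sextet and give a cyclohexadienyl radical. As drawn, the step is an addition of a small carbon radical to a ring carbon of a six-membered aromatic ring.

I read the drawing before going on. C5 bears one hydrogen and lies between C3 and C6. C3 bears an ether oxygen with a cyclohexylmethyl group. C6 bears the side chain with the hydroxyl and amino groups. The fluorine stands on the ring carbon next to C6. C7 is the carbon of the methyl radical. The bond C5-C7 forms. C6-C5 and C5-C3 each drop to a single bond. That much I can commit to from the drawing alone.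

Now the forecaster's reasoning, step by step. The forecaster argued that the alkoxy group on C3 and the alkyl chain on C6 should each stabilise the developing radical a little. The oxygen should make the ring more electron-rich. The methyl radical should be nearly neutral in polarity, so the forecaster expected little acceleration from that oxygen. The fluorine should have only a small inductive effect. The groups flanking C5 should roughly cancel the electronic gain. The forecaster concluded that the barrier should lie close to that for methyl addition to an ordinary benzene ring.

Next, the size of that barrier. The forecaster reasoned that the new sigma bond should repay the lost sextet only in part. Zero-point changes should add a little. The forecaster judged that the loss of translational and rotational entropy should be the main contribution to the free energy barrier. The forecaster reasoned that a somewhat exothermic step should have an early to middling transition state. The forming C5-C7 bond should be long there.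

I write that down and turn to the calculation. Before any energy, I fix the setting. Gas-phase free energy (low modes treated after Grimme, at 298 K and 1 atm) is meant, counted from the isolated molecules. Both energies and geometries rest on OrbMol v2, a neural network potential.

How high is the step? The calculation sets a barrier of 17.9 kcal/mol. The blind guess of 18.5 kcal/mol for the barrier came out 0.6 kcal/mol too high. The barrier rests on one initial conformer.

What about the balance of the two sides? Here I find a -4.6 kcal/mol reaction energy, between the separated, relaxed molecules of the two sides.

Now the ring bonds at C5, picture by picture. The reactant has C6-C5 of length 1.38 Å at the reactant end and C5-C3 measuring 1.39 Å at the path's start. The transition state has C6-C5 at 1.41 Å at the transition state and C5-C3 measuring 1.42 Å at the saddle. The product has C6-C5 at 1.51 Å at the product end of the path and C5-C3 measuring 1.50 Å at the product end of the path.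

One bond remains, the new one. The optimised product shows a C5-C7 length of 1.55 Å at the product end of the path. The transition state shows C5-C7 measuring 2.18 Å in the transition state. The forecast of 2.27 Å for C5-C7 was 0.09 Å too long. The potential mimics ωB97M-V/def2-TZVPD. To agree with DFT on steps of this kind, the energy of the separated reactants was raised by four tenths of a kcal/mol.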